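What happens at the transition state when this pair reacts, `O=[N+]([O-])c1cccc([N+:4]#[C-:7])c1.Cl[c:2]1[n:8][n:3][c:5](Cl)[n:10][n:9]1>>O=[N+]([O-])c1cccc([N:4]=[C:7]2[C@:2]3(Cl)[N:8]=[N:3][C@@:5]2(Cl)[N:10]=[N:9]3)c1`, and how high is the barrier?

On seeing these structures, the forecaster thought that a ring of four nitrogens and two carbons with two chlorines on it should be an excellent acceptor for the lone pair on C7. As drawn, from left to right, this step is a [4+1] cycloaddition of an isocyanide to a 1,2,4,5-tetrazine. Partner A is `[C-:7]#[N+:4]c1cccc([N+](=O)[O-])c1`, which bears N4 and C7, and partner B is `Cl[c:2]1[n:8][n:3][c:5](Cl)[n:10][n:9]1`, which bears C2, N3, C5, N8, N9 and N10.

Look at the drawing with me before we go on. C7 is the terminal carbon of the isocyanide, and N4 is the nitrogen that joins it to the aryl ring. That ring bears a nitro group meta to N4. C2 and C5 stand opposite each other in the six-membered ring of partner B, each with its chlorine. C2 is bonded to N8 and N9, and C5 is bonded to N3 and N10. Two bonds form, C7-C2 and C7-C5, so C7 becomes a bridge across the ring. In the product both chlorines are still in place, N4 is joined to C7 by a double bond, and N3-N8 and N9-N10 are drawn as double bonds.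

So much for the drawing. Now for what somebody who had only the drawing would expect. The forecaster reasoned that the single lone pair of C7 would go to one ring carbon first. The forecaster pictured C7-C2 as the bond at the attacked carbon. C7-C5 should lag and stay the longer of the two. The forecaster reasoned that the nitro group would draw electron density from N4 and C7 and would make C7 a weaker nucleophile. That should raise the barrier. The forecaster assumed that the entropy lost on association would add to the free-energy barrier. It judged that the strong acceptor had to be weighed against the weakened donor in placing that barrier. The forecaster concluded that both bonds would still be short of their final values in a transition state at the middle of the path.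

Now let us turn to the calculation, one question at a time. The saddle point of this step carries a single imaginary frequency of 316i cm-1. The path has a single stage.

Take the new bond at C2. The optimised structure has C7-C2 at 2.10 Å at the transition state. The forecast of 2.05 Å for C7-C2 is 0.05 Å shorter than the calculated value and counts as a hit.

Now the new bond at C5. Here the same structure has C7-C5 at 1.99 Å. The forecast of 2.45 Å for C7-C5 is 0.46 Å longer than the calculated value. The guess that C7-C5 would lag and stay the longer of the two bonds does not hold, though C2 and C5 are equivalent in partner B. The product end gives the yardstick for both: C7-C2 at 1.56 Å at the product end of the path and C7-C5 at 1.57 Å.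

You can also ask how the motion over the saddle point divides between these two bonds. C7-C2 makes up 31% of the stretching of the two forming bonds in the imaginary mode, and C7-C5 makes up 69% of the stretching of the two forming bonds in the imaginary mode.

Distances are one ruler. Bond orders are the second, and the bond orders are of Wiberg's kind, in the IAO basis and the charges are IAO charges, at B3LYP-D3(BJ)/def2-SVP. On that ruler the saddle point has C7-C2 with a bond order of 0.33 at the transition state and C7-C5 with a bond order of 0.40. The ring shows N9-N10 with a bond order of 1.59 and N3-N8 with a bond order of 1.59. Around C2 the calculation has C2-N9 with a bond order of 1.20 and C2-N8 with a bond order of 1.20. Around C5 it has N10-C5 with a bond order of 1.19 and C5-N3 with a bond order of 1.19. The link from C7 to its nitrogen shows C7-N4 with a bond order of 2.44.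

How far has the step come, then? C7-C2 has made 39% of its change in bond order, and C7-C5 has made 47% of its change in bond order. The two forming bonds have made 43% of their change in bond order on average. On the look of the saddle point, the blind forecast that the transition state would be central holds: this is a central transition state.

Charges are the next thing to read, atom by atom. C7 starts with a charge of -0.09 e on C7 at the reactant end of the path and reaches a charge of 0.09 e on C7 at the transition state. C2 starts with a charge of 0.19 e on C2 at the reactant end of the path and reaches a charge of 0.14 e on C2 at the transition state. C5 starts with a charge of 0.18 e on C5 at the reactant end of the path and reaches a charge of 0.15 e on C5 at the transition state. Counted over whole molecules, partner A has given up 0.23 e of charge at the transition state, and partner B has taken up 0.23 e of charge at the transition state.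

The frontier orbitals of the separate partners come next. Partner A has the HOMO of partner A at -8.0 eV at B3LYP-D3(BJ)/def2-SVP and the LUMO of partner A at -3.0 eV at B3LYP-D3(BJ)/def2-SVP. Partner B has the HOMO of partner B at -7.3 eV at B3LYP-D3(BJ)/def2-SVP and the LUMO of partner B at -3.8 eV at B3LYP-D3(BJ)/def2-SVP. Put side by side, the gap from the HOMO of partner A to the LUMO of partner B at B3LYP-D3(BJ)/def2-SVP, 4.3 eV, and the gap from the HOMO of partner B to the LUMO of partner A at B3LYP-D3(BJ)/def2-SVP, 4.3 eV, are about the same.

That brings us to the energies, and the convention needs saying once: unless the sentence names something else, read every energy as free energy (low modes after Grimme, 1 M) at ωB97M-V/def2-TZVP on geometries from B3LYP-D3(BJ)/def2-SVP in the gas phase and every barrier as measured from the complex of the two partners. Begin with what it costs to bend the molecules: the electronic distortion energy of partner A at B3LYP-D3(BJ)/def2-SVP in the gas phase, 0.5 kcal/mol, is smaller than that of partner B, 30.1 kcal/mol. Set against the attraction between them, the 0.5 kcal/mol of electronic energy to distort partner A, the 30.1 kcal/mol of electronic energy to distort partner B and the electronic interaction energy of -19.6 kcal/mol between them add up to the barrier of 11.0 kcal/mol in electronic energy above the separated molecules at B3LYP-D3(BJ)/def2-SVP in the gas phase.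

From one end of the path to the other, the step carries a 2.6 kcal/mol reaction energy in free energy (low modes after Grimme, 1 M) between the minima at the two ends of the path at ωB97M-V/def2-TZVP//B3LYP-D3(BJ)/def2-SVP in the gas phase. And the height you asked about comes out as a 22.8 kcal/mol barrier in free energy (low modes after Grimme, 1 M) above the complex of the two partners at ωB97M-V/def2-TZVP//B3LYP-D3(BJ)/def2-SVP in the gas phase. The blind forecast of 18.0 kcal/mol for the barrier in free energy (low modes after Grimme, 1 M) above the complex of the two partners at ωB97M-V/def2-TZVP//B3LYP-D3(BJ)/def2-SVP in the gas phase lies 4.8 kcal/mol under the calculated value.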